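`[CH3:3][OH:4].C[C@H](c1ccc(Br)cc1)[CH:9]=[O:8]`

H3-C9 and H4-O8 have to form, and H3-C3 and O4-H4 have to break, in `[CH3:3][OH:4].C[C@H](c1ccc(Br)cc1)[CH:9]=[O:8]>>[CH2:3]=[O:4].C[C@H](c1ccc(Br)cc1)[CH2:9][OH:8]`. The step drawn here, read from left to right, is an uncatalysed transfer of two hydrogens from an alcohol to a carbonyl group.

Notes on the partners. The alcohol is methanol, `[CH3:3][OH:4]`. C3 carries three hydrogens, H3 among them, plus O4, and O4 carries H4 as its one hydrogen. C3 has no carbon neighbour at all.

The carbonyl partner is the aldehyde `C[C@@H]([CH:9]=[O:8])c1ccc(Br)cc1`. C9 is the aldehyde carbon: it has one hydrogen, a double bond to O8 and a single bond to the neighbouring stereocentre. O8 has no other neighbour. That stereocentre bears a methyl group, a hydrogen and a benzene ring, and the ring has a bromine para to the point where the stereocentre is attached. The stereocentre, the methyl group, the ring and the bromine are drawn the same on both sides, and no bond among them is on the list of changes. Each side of the arrow holds two neutral molecules, with no formal charge anywhere.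

The changes, then. H3 leaves C3 and ends on C9, and H4 leaves O4 and ends on O8, so one hydrogen crosses between the two carbons and the other between the two oxygens, in the same step. C3-O4 rises to a double bond. C9-O8 drops to a single bond.

The products are formaldehyde, `[CH2:3]=[O:4]`, in which C3 keeps two hydrogens, and the primary alcohol `C[C@@H]([CH2:9][OH:8])c1ccc(Br)cc1`, in which C9 now bears two hydrogens, the former H3 one of them, and O8 bears the former H4.

Both barriers are electronic energies in the gas phase, counted from the separated molecules, on geometries from B3LYP-D3(BJ)/def2-SVP. At M06-2X/def2-TZVP this step's barrier is 28.9 kcal/mol, at ωB97M-V/def2-TZVP 30.5 kcal/mol: a move by +1.6 kcal/mol. Among the 92 steps of its class computed alike the median move is +1.3 kcal/mol; between +0.9 kcal/mol and +1.6 kcal/mol lie eight of ten: this step lies at the upper edge of that span. In eight of ten or more of these steps the class's median, added to the barrier at M06-2X/def2-TZVP, gave the barrier at ωB97M-V/def2-TZVP to within 0.4 kcal/mol: on a next step of the class computed alike allow for that much. This step's own sum, 30.2 kcal/mol, misses its barrier at ωB97M-V/def2-TZVP by 0.3 kcal/mol: within the allowance; with nothing added the two barriers lie 1.6 kcal/mol apart; this step is itself among the 92 steps counted.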